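Student: When people quote "the barrier" for this azide and this alkene, what number do they mean?

Tutor: Start with the groups on the reacting atoms in `O=[N+]([O-])c1cccc([N:8]=[N+:1]=[N-:2])c1.O=C1OC(=O)[CH:3]=[CH:4]1>>O=C1OC(=O)[C@H:3]2[N:2]=[N:1][N:8](c3cccc([N+](=O)[O-])c3)[C@@H:4]12`. N8 bears the aryl ring, which carries a nitro group meta to N8, and the azide chain runs from N8 through N1 to N2. C3 and C4 are the two alkene carbons of the anhydride ring, and each is bonded to a carbonyl carbon. As drawn, from left to right, this step is a 1,3-dipolar cycloaddition of an azide to an alkene. N8-C4 forms, N2-C3 forms, C4-C3 drops to a single bond and N8-N1 drops to a single bond. In the product, N8, N1, N2, C3 and C4 make up a ring of five atoms, joined to the anhydride ring along C4-C3.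

Before any calculation, one can ask what the structures suggest. The forecaster reasoned that the two carbonyl groups would drain electron density from C3 and C4. It expected the azide to be the electron-rich partner. The forecaster expected the nitro group to raise the barrier a little. It reasoned that the activated alkene would more than compensate. The forecaster expected a barrier below that of an unactivated alkene. It reasoned that two new bonds in place of two pi bonds would release energy. It expected the lost conjugation of the alkene with both carbonyl groups to cost something. It expected the fused bicyclic framework and the weak nitrogen-nitrogen linkage to cost something as well. The forecaster expected a clearly exothermic but not extreme reaction energy.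

Now we need a convention: unless something else is named, barriers are counted from the separated molecules and given in electronic energy, in the gas phase, at ωB97M-V/def2-TZVP//B3LYP-D3(BJ)/def2-SVP. The calculation gives a 16.8 kcal/mol barrier in electronic energy above the separated molecules at ωB97M-V/def2-TZVP//B3LYP-D3(BJ)/def2-SVP in the gas phase. The blind forecast of 16.0 kcal/mol for the barrier in electronic energy above the separated molecules at ωB97M-V/def2-TZVP//B3LYP-D3(BJ)/def2-SVP in the gas phase turned out 0.8 kcal/mol too low, which counts as a hit.

That is one answer to your question, and the starting point of the count is the next thing to settle. The two partners also form a complex, which is the minimum at the reactant end of the path. From that minimum the climb comes out as a 21.9 kcal/mol barrier in electronic energy above the complex of the two partners at ωB97M-V/def2-TZVP//B3LYP-D3(BJ)/def2-SVP in the gas phase.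

Next comes the level of theory. Keeping the structures of the saddle point and of the minima on both sides as B3LYP-D3(BJ)/def2-SVP gave them, the barrier in electronic energy above the separated molecules in the gas phase is 10.9 kcal/mol at B3LYP-D3(BJ)/def2-SVP, 18.2 kcal/mol at B3LYP/6-31G(d), 10.3 kcal/mol at PBE0-D3(BJ)/def2-SVP, 14.7 kcal/mol at ωB97X-D/def2-SVP and 16.8 kcal/mol at ωB97M-V/def2-TZVP. Each of these values can also be set against the level that supplied the geometries. In the first comparison, with B3LYP-D3(BJ)/def2-SVP as the reference, B3LYP/6-31G(d)//B3LYP-D3(BJ)/def2-SVP gives a barrier, counted from the separated molecules, that is 7.3 kcal/mol higher, in electronic energy in the gas phase. In the second, with B3LYP-D3(BJ)/def2-SVP as the reference, ωB97X-D/def2-SVP//B3LYP-D3(BJ)/def2-SVP gives a barrier, counted from the separated molecules, that is 3.8 kcal/mol higher, in electronic energy in the gas phase. And in the third, with B3LYP-D3(BJ)/def2-SVP as the reference, PBE0-D3(BJ)/def2-SVP//B3LYP-D3(BJ)/def2-SVP moves the barrier, counted from the separated molecules, by no more than 0.6 kcal/mol, in electronic energy in the gas phase: the two values count as about the same.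

Where does the step lead? The path ends with a reaction energy of -18.9 kcal/mol in electronic energy between the minima at the two ends of the path at ωB97M-V/def2-TZVP//B3LYP-D3(BJ)/def2-SVP in the gas phase. The geometry's own level yields a reaction energy of -15.0 kcal/mol in electronic energy between the minima at the two ends of the path at B3LYP-D3(BJ)/def2-SVP in the gas phase. The calculation adds a reaction energy of -24.0 kcal/mol in electronic energy between the separate, relaxed molecules of the two sides at ωB97M-V/def2-TZVP//B3LYP-D3(BJ)/def2-SVP in the gas phase. The blind forecast of -24.0 kcal/mol for the reaction energy in electronic energy between the separate, relaxed molecules of the two sides at ωB97M-V/def2-TZVP//B3LYP-D3(BJ)/def2-SVP in the gas phase turned out exactly right, which counts as a hit.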